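Look at the two partners, and start with what sits on the reacting atoms. In `C=C[C:4]#[N+:3][O-:2]` a vinyl group sits on C4, C4 is joined to N3, and N3 carries O2; the drawing puts a positive formal charge on N3 and a negative one on O2. In `C[C:5](c1ncco1)=[S:1]` you find C5 with three things on it: a methyl group, a five-membered ring holding one nitrogen and one oxygen, and S1 on a double bond. Now write the whole step out: `C=C[C:4]#[N+:3][O-:2].C[C:5](c1ncco1)=[S:1]>>C=C[C:4]1=[N:3][O:2][C@@:5](C)(c2ncco2)[S:1]1`. The step drawn here, read from left to right, is a 1,3-dipolar cycloaddition of a nitrile oxide to a thiocarbonyl group. One word on language, which you need from here on: by bond order is meant the Wiberg bond order in the IAO basis, by charge the IAO charge.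

Compare the two sides of the drawing. Two bonds form, C4-S1 and O2-C5. S1-C5 drops to a single bond, and C4-N3, drawn triple on the left, stands double on the right. The formal charges on N3 and O2 are gone. A new five-membered ring closes through C4, N3, O2, C5 and S1, and C5 now carries four different neighbours. The vinyl group stays on C4, and the methyl group and the other ring stay on C5.

Next, the energies. From here on, energies are given in electronic energy at B3LYP-D3(BJ)/def2-SVP in the gas phase, unless something else is named, and a barrier is counted from the complex of the two partners. Put your finger on the two new bonds, C4-S1 and O2-C5. In the calculation, 3% into the stretch of the path in which the bonds change, the electronic energy at B3LYP-D3(BJ)/def2-SVP in the gas phase stands at 5.5 kcal/mol above the complex of the two partners; C4-S1 is 2.79 Å long (bond order 0.06), O2-C5 is 2.68 Å long (0.05). Where does the transition state lie? By the calculation, the transition state lies at 32% of the stretch of the path in which the bonds change. How high does it stand? You are looking at a 9.4 kcal/mol barrier in electronic energy above the complex of the two partners at B3LYP-D3(BJ)/def2-SVP in the gas phase. Beside it stands an 11.4 kcal/mol barrier in electronic energy above the complex of the two partners at ωB97M-V/def2-TZVP//B3LYP-D3(BJ)/def2-SVP in the gas phase. How far have the bond changes come there? Judged by how far the bond changes have come at the transition state, 24% on average (under 40% early, over 60% late), the transition state is early; the per cent of the stretch says where it lies on the way, which is another measure.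

Do C4-S1 and O2-C5 change together, or one after the other? Along the path O2-C5 lags behind C4-S1. Pin that down on each bond: C4-S1 is half changed at 45% of the stretch of the path in which the bonds change, and O2-C5 is half changed at 67% of that stretch. The path runs in one stage.

Now return to C4-S1 and O2-C5. On the computed path, 74% into the stretch of the path in which the bonds change, the electronic energy at B3LYP-D3(BJ)/def2-SVP in the gas phase stands at 5.9 kcal/mol below the complex of the two partners; C4-S1 is 1.91 Å long (bond order 0.87), O2-C5 is 1.97 Å long (0.53). The point at 74% of that stretch is not the path's end: its energy stands 18.6 kcal/mol above the minimum at the product end of the path. The calculation gives a -24.5 kcal/mol reaction energy in electronic energy between the minima at the two ends of the path at B3LYP-D3(BJ)/def2-SVP in the gas phase. With the geometries unchanged, a better level, ωB97M-V/def2-TZVP, gives this step a reaction energy of -36.6 kcal/mol.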